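Notes to self on the hydrogen shift in `[H]/N=[CH:1]/[C:7](O)=[C:9](/C)N`, going to `C[CH:9](N)[C:7](O)=[C:1]=N`.

The forecaster thought at once of an intramolecular hydrogen shift across three carbons. Reading the drawn structures for myself: H1 sits on the imine carbon C1, C1 is joined to C7, which carries the hydroxyl group, and C7 is joined to C9, which carries the methyl group and the amino group. C1-H1 breaks and C9-H1 forms. In the drawing C7-C9 drops to a single bond and C7-C1 rises to a double bond. The reacting atoms H1, C1, C7 and C9 form a ring of four atoms at the transition state.

Now the reasoning behind the guesses. The forecaster reasoned that the hydrogen would have to bridge C1 and C9 in a cramped four-centre arrangement with C7 in the middle, and that the orbital phases would be unfavourable for such a shift. It reasoned that the activation energy should therefore lie above that of ordinary pericyclic steps. The forecaster thought the polar groups would help somewhat. In the forecaster's view the amino group would make C9 ready to accept a proton-like hydrogen (a mistake, as an enamine's amino group does that for the far carbon, here C7), and the imine nitrogen would steady negative character left on C1. The hydroxyl group on C7 was thought to keep charge spread out. The forecaster concluded that these effects would trim the barrier, but that they could not remove the geometric cost.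

On the look of the saddle point, the forecaster argued that the product would give up the conjugation between imine and enamine, so the step should cost energy. It reasoned that the transition state should then look like the product side and be late. The forecaster inferred that C1-H1 would be stretched beyond the length of C9-H1, and that both would be longer than an ordinary bond from carbon to hydrogen.

Now the calculation, geometry before energy. For reference, the bond being given up starts with a C1-H1 distance of 1.10 Å at the reactant end of the path, and the new one ends with a C9-H1 distance of 1.11 Å at the product end of the path. The optimised saddle point has a C9-H1 distance of 1.55 Å at the transition state. The forecast of 1.38 Å for C9-H1 was 0.17 Å too short. The other bond to the moving hydrogen shows a C1-H1 distance of 1.40 Å. For this second distance, the forecast of 1.48 Å for C1-H1 was 0.08 Å too long, which counts as a hit.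

Next question: how far have the bonds come at that point? A convention to keep in mind: bond orders are Wiberg bond orders in the IAO basis and charges are IAO charges, at B3LYP-D3(BJ)/def2-SVP. The two bonds to H1 carry a bond order of 0.39 for C9-H1 at the transition state and a bond order of 0.46 for C1-H1. The carbon skeleton has a bond order of 1.52 for C7-C1 and a bond order of 1.09 for C7-C9. Turned into progress, C9-H1 has covered 42% of the way to its product bond order, and C1-H1 has covered 51% of the way to its product bond order. On average the two forming and breaking bonds stand at 46% of their change in bond order. The computed measure of how evenly the changes run is a synchronicity of 0.91 at the transition state, and along the path the bonds change in one stage. As to where the saddle point lies along the path, the blind forecast that the transition state would be late does not hold: this is a central transition state.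

Finally the energies. Convention, stated once: barriers are counted from the minimum at the reactant end of the path; unless something else is named they are given in electronic energy, in the gas phase, at ωB97M-V/def2-TZVP//B3LYP-D3(BJ)/def2-SVP. The two minima are linked by a reaction energy in electronic energy between the minima at the two ends of the path at ωB97M-V/def2-TZVP//B3LYP-D3(BJ)/def2-SVP in the gas phase that comes to 25.6 kcal/mol. For the climb to the four-membered saddle point the calculation finds a barrier of 79.6 kcal/mol in electronic energy above the minimum at the reactant end of the path at ωB97M-V/def2-TZVP//B3LYP-D3(BJ)/def2-SVP in the gas phase. Against that number, the blind forecast of 62.0 kcal/mol for the barrier in electronic energy above the minimum at the reactant end of the path at ωB97M-V/def2-TZVP//B3LYP-D3(BJ)/def2-SVP in the gas phase was 17.6 kcal/mol too low.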